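`C=C[C:7]#[N+:6][O-:9].COC(=O)[C:4]#[C:5]C(F)(F)F`

The bonds that change in this case all lie in one ring of five atoms: C7, N6 and O9 from one partner, C4 and C5 from the other. The three-atom partner is `C=C[C:7]#[N+:6][O-:9]`, in which C7 carries a vinyl group, N6 bears the formal positive charge and O9 the formal negative one. The two-atom partner is `COC(=O)[C:4]#[C:5]C(F)(F)F`, an alkyne in which C4 carries the methyl ester group and C5 the trifluoromethyl group. The product is `C=C[c:7]1[n:6][o:9][c:5](C(F)(F)F)[c:4]1C(=O)OC`, a five-membered ring with one nitrogen and one oxygen next to each other.

Reading the drawn structures side by side gives the list of changes. Two bonds form: C7-C4 forms between the two carbon ends, and O9-C5 forms between the oxygen and the carbon that bears the trifluoromethyl group. The triple bond between C7 and N6 and the triple bond between C4 and C5 are both drawn with reduced order in the product ring. No atom leaves and none is transferred, so the ring of the product is made of exactly the five reacting atoms.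

Three questions are open once the structures have been read. Does the ring close in a single passage over one saddle point? Where on the path does the top of the energy profile lie? And how far has each of the two new bonds come at the points of the path that can be inspected?

Two conventions are needed for what comes next. On the energies, unless something else is named, an energy here is an electronic energy at B3LYP-D3(BJ)/def2-SVP in the gas phase, and a barrier is counted from the complex of the two partners. On the bonds, by bond order is meant the Wiberg bond order in the IAO basis, by charge the IAO charge.

As to the overall form of the profile, the path has a single stage. The thing to look at on the reactant side of the path is the pair of gaps that the two new bonds must close, carbon to carbon and oxygen to carbon. In the calculation, at 24% of the stretch of the path in which the bonds change the electronic energy at B3LYP-D3(BJ)/def2-SVP in the gas phase is 13.4 kcal/mol above the complex of the two partners, with C7-C4 at 2.37 Å (bond order 0.18), O9-C5 at 2.23 Å (0.19).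

The location of the saddle point comes next: the transition state comes at 29% of the stretch of the path in which the bonds change. In terms of the bonds themselves, judged by how far the bond changes have come, the transition state is early. On the relative standing of the two new bonds there, at the transition state, C7-C4 and O9-C5 are about equally far along.

Beyond the saddle point the same two contacts remain the ones to watch, now together with the energy on the product side of the top. The computed path shows that at 51% of the stretch of the path in which the bonds change the electronic energy at B3LYP-D3(BJ)/def2-SVP in the gas phase is 6.5 kcal/mol above the complex of the two partners, with C7-C4 at 2.02 Å (bond order 0.56), O9-C5 at 1.97 Å (0.49). For each bond a midpoint of its change can also be located. For the carbon-carbon contact, C7-C4 is half changed at 53% of the stretch of the path in which the bonds change; for the oxygen-carbon contact, O9-C5 is half changed at 58% of that stretch.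

What remains is the height of the profile. The path's own level yields a barrier in electronic energy above the complex of the two partners at B3LYP-D3(BJ)/def2-SVP in the gas phase that comes to 13.7 kcal/mol. A single-point evaluation on the same geometries gives a barrier in electronic energy above the complex of the two partners at ωB97M-V/def2-TZVP//B3LYP-D3(BJ)/def2-SVP in the gas phase that comes to 14.9 kcal/mol.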